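`O=[C:1]1[CH2:4]/[C:3](=C/OC(F)(F)F)[O:9]1>>O=[C:1]=[CH2:4].FC(F)(F)OC=[C:3]=[O:9]`

`C[Si](C)(C)C/C=[C:3]1/[CH2:4][C:1](=O)[O:9]1>>C[Si](C)(C)CC=[C:3]=[O:9].O=[C:1]=[CH2:4]`

One class holds both reactions shown: taken from left to right as drawn, either one is a [2+2] cycloreversion of a 4-alkylidene beta-lactone to two ketenes.

Both the trifluoromethoxy member and the (trimethylsilyl)methyl member start from the same four-membered ring. Going round it, there is C1, which carries the carbonyl oxygen, then the methylene carbon C4, then C3, then the ring oxygen O9, which is bonded back to C1. C3 also has a double bond to a ring-external carbon, and that carbon bears one hydrogen and the varied group. The left-hand side of each reaction is this one ring compound. The right-hand side is two separate molecules: plain ketene, built from C1, C4 and the carbonyl oxygen, and a substituted ketene, built from C3, O9 and the ring-external carbon with its group. C4-C3 breaks and C1-O9 breaks, so the ring is gone. C4-C1 rises to a double bond, and O9-C3 rises to a double bond. The one group that is changed is the substituent on the ring-external carbon: a trifluoromethoxy group joined through its oxygen in the one member, a (trimethylsilyl)methyl group joined through its methylene carbon in the other. On each side it stands on the carbon bonded to C3, next to an atom whose bonds change, and on the right-hand side it belongs to the substituted ketene.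

The same structures, those optimised at B3LYP-D3(BJ)/def2-SVP, are used at both levels; a difference of 1.0 kcal/mol or less is too close to call; above that, the lower reaction energy is the more negative or less positive one; either member's reaction energy is a difference between the separate, relaxed molecules of the two sides: right-hand side less left-hand side; only the level changes; the reaction energies stay electronic and in the gas phase.

The trifluoromethoxy member has a reaction energy of 34.7 kcal/mol at B3LYP-D3(BJ)/def2-SVP, the (trimethylsilyl)methyl member one of 31.0 kcal/mol; the difference comes to 3.7 kcal/mol, and the lower value belongs to the (trimethylsilyl)methyl member.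

For the reaction energy at ωB97M-V/def2-TZVP the calculation returns 34.5 kcal/mol for the trifluoromethoxy member and 30.7 kcal/mol for the (trimethylsilyl)methyl member; the (trimethylsilyl)methyl member's reaction energy is the lower of the two, by 3.8 kcal/mol.

The difference, the (trimethylsilyl)methyl member's reaction energy less the trifluoromethoxy member's, is itself a reaction energy: that of a formal exchange, the (trimethylsilyl)methyl member's reaction run forwards and the trifluoromethoxy member's run backwards.

The step from B3LYP-D3(BJ)/def2-SVP to ωB97M-V/def2-TZVP changes the reaction energy of the trifluoromethoxy member by -0.2 kcal/mol and that of the (trimethylsilyl)methyl member by -0.3 kcal/mol: the difference goes from -3.7 kcal/mol to -3.8 kcal/mol, a change of 0.1 kcal/mol.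

The count for this class covers 40 pairs built from 41 reactions: one reaction energy shifts by 0.3 kcal/mol and a pair's difference by 0.3 kcal/mol (median sizes); in eight pairs out of ten the difference changes by 0.6 kcal/mol at most; of 34 pairs with a lower member at B3LYP-D3(BJ)/def2-SVP, that member is still the lower at ωB97M-V/def2-TZVP in 33, the other one in none, and the call is too close in 1; this pair was itself counted for the class.

If a pair is a new one of this class, the difference at B3LYP-D3(BJ)/def2-SVP serves as the estimate at ωB97M-V/def2-TZVP, to within 0.6 kcal/mol eight times out of ten; the lower member stays the lower in 33 of 34 pairs that can be ranked; single reaction energies are shifted no more than differences in this class: 0.3 kcal/mol against 0.3 kcal/mol in the median; what is measured is the change of level, not the error of either level.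

In this pair the difference changes by 0.1 kcal/mol, within the rule's 0.6 kcal/mol; the ranking is the same both times: the (trimethylsilyl)methyl member lies lower at B3LYP-D3(BJ)/def2-SVP and at ωB97M-V/def2-TZVP.

How often such an estimate holds was counted on some computed cases of the class; for further cases it may hold less often.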